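`C=[C:2]=[C:5](O)C[O:7][C:6](C)=O`

Trust nothing here but the drawing to begin with. C5 carries a hydroxyl group and a methylene that leads on to O7. C2 is the central carbon of the allene, double-bonded to C5 on one side and to a methylene end on the other. O7 is the ester oxygen, and C6 is the carbonyl carbon of the acetyl group on O7, with a methyl group beside its carbonyl oxygen. The reaction as drawn is `C=[C:2]=[C:5](O)C[O:7][C:6](C)=O>>C=[C:2]1[O:7]C[C:5]1(O)[C:6](C)=O`. The bookkeeping can be read off these structures: C6-C5 and O7-C2 form, C6-O7 breaks, and C5-C2 drops to a single bond. The drawn product has a four-membered ring with one oxygen in it and a methylene end outside it.

The forecaster reasoned that the hydroxyl group would push electron density into the allene. It mistook C5 for the carbon that this makes nucleophilic, which in this enol is C2, and reasoned that C5 would then attack C6 as nucleophile on electrophile. From that premise one would expect C6-C5 to form first and C6-O7 to loosen only then. O7 should then fall onto C2, so O7-C2 should trail C6-C5. The forecaster pictured a path in two stages: carbon-carbon bond formation should fill the first, and ester cleavage with ring closure should fill the second. The forecaster judged that the ring would appear only near the end, so the transition state should be late. It reasoned that the allene would have to bend and that the ester would have to pass through a tetrahedral geometry inside a small cyclic array, so both should add to the barrier.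

Each of those claims needs checking against the atoms. Unless something else is named, an energy here is an electronic energy at B3LYP-D3(BJ)/def2-SVP in the gas phase, and a barrier is counted from the minimum at the reactant end of the path. Throughout, by bond order is meant the Wiberg bond order in the IAO basis.

What do C6-C5, O7-C2 and C6-O7 look like on the way up? At 25% of the stretch of the path in which the bonds change the electronic energy at B3LYP-D3(BJ)/def2-SVP in the gas phase is 85.3 kcal/mol above the minimum at the reactant end of the path, with C6-C5 at 2.74 Å (bond order 0.07), O7-C2 at 1.59 Å (0.70), C6-O7 at 1.51 Å (0.75).

Where is the transition state? The transition state lies at 36% of the stretch of the path in which the bonds change. The blind forecast that the transition state would be late does not hold: the three forming and breaking bonds have made 47% of their change in bond order at the transition state, on average: by that measure (under 40% early, over 60% late) it is central; where it lies on the way, in per cent of the stretch, is another measure.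

How high is that saddle point? The calculation gives a barrier in electronic energy above the minimum at the reactant end of the path at ωB97M-V/def2-TZVP//B3LYP-D3(BJ)/def2-SVP in the gas phase that comes to 85.9 kcal/mol. Beside it stands a barrier in electronic energy above the minimum at the reactant end of the path at B3LYP-D3(BJ)/def2-SVP in the gas phase that comes to 86.6 kcal/mol. The blind forecast of 39.0 kcal/mol for the barrier in electronic energy above the minimum at the reactant end of the path at B3LYP-D3(BJ)/def2-SVP in the gas phase was 47.6 kcal/mol too low.

Which new bond moves first, C6-C5 or O7-C2? The blind forecast that C6-C5 would change before O7-C2 along the path does not hold: along the path C6-C5 lags behind O7-C2. O7-C2 reaches half of its change at 12% of the stretch of the path in which the bonds change, while C6-C5 reaches half of its change at 65% of that stretch.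

And where does C6-O7 fall? Along the path O7-C2 changes before C6-O7, and along the path C6-O7 changes before C6-C5. The blind forecast that C6-C5 would form before C6-O7 loosened does not hold.

How many stages does the path have? The blind forecast that the path would run in two stages does not hold: the path has a single stage.

What is left of C6-O7 further on, and how long is C6-C5 there? At 99% of the stretch of the path in which the bonds change the electronic energy at B3LYP-D3(BJ)/def2-SVP in the gas phase is 25.9 kcal/mol above the minimum at the reactant end of the path, with C6-C5 at 1.70 Å (bond order 0.81), O7-C2 at 1.39 Å (1.01), C6-O7 at 2.65 Å (0.01). At 99% of that stretch the path is not yet at its end: the energy there lies 29.3 kcal/mol above the minimum at the product end of the path. The step has a reaction energy of -3.4 kcal/mol in electronic energy between the minima at the two ends of the path at B3LYP-D3(BJ)/def2-SVP in the gas phase.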